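In `O[CH:3]=[CH2:4]` the hydroxyl group sits on C3, and C4 is the unsubstituted methylene end of the double bond. In `O=[C:2]=[N:7][CH3:9]` the nitrogen N7 stands between the methyl carbon C9, which carries H9, and the carbon C2, which is doubly bonded to oxygen. The product `O=[C:2]1[N:7]([CH:3](O)[CH3:4])[CH2:9]1` is one molecule in which N7, C9 and C2 make up a ring of three atoms, with the oxygen still doubly bonded to C2 and the chain of C3 and C4 attached at N7. Reading the two sides against each other gives the list of changes. C3-N7 forms and joins the two molecules. C9-H9 breaks, and C4-H9 forms, so that the hydrogen passes from the methyl group to the methylene end and C4 becomes a methyl group. C9-C2 forms and closes the small ring. C3-C4 drops to a single bond, and N7-C2 drops to a single bond as well. All of this happens in the same step, and at the saddle point the reacting atoms form a ring of six atoms.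

The saddle point and the minima on both sides were optimised at B3LYP-D3(BJ)/def2-SVP in the gas phase; every other level enters as a single point on these geometries. Three bonds form and one breaks across one saddle point, so the question is how high it lies, and what the answer depends on. Which way does each of the other levels shift the barrier, and by how much? What belongs to the dispersion term alone?

As the convention throughout, energies are given in electronic energy at B3LYP-D3(BJ)/def2-SVP in the gas phase, unless something else is named, and a barrier is counted from the separated molecules. The dispersion term comes first: at B3LYP-D3(BJ)/def2-SVP, in electronic energy, the D3(BJ) dispersion term lowers the barrier, counted from the separated molecules, by 4.5 kcal/mol. For the first of the two levels with another basis set, set against B3LYP-D3(BJ)/def2-SVP, M06-2X/def2-TZVP//B3LYP-D3(BJ)/def2-SVP raises the barrier, counted from the separated molecules, by 6.7 kcal/mol, both in electronic energy in the gas phase. For the second of them, set against B3LYP-D3(BJ)/def2-SVP, ωB97M-V/def2-TZVP//B3LYP-D3(BJ)/def2-SVP raises the barrier, counted from the separated molecules, by 6.1 kcal/mol, both in electronic energy in the gas phase.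

The barriers themselves come in the same order. At the geometry's own level the calculation finds a barrier in electronic energy above the separated molecules at B3LYP-D3(BJ)/def2-SVP in the gas phase that comes to 56.0 kcal/mol. With the dispersion term left out, the same step has a barrier in electronic energy above the separated molecules at B3LYP/def2-SVP//B3LYP-D3(BJ)/def2-SVP in the gas phase that comes to 60.5 kcal/mol. The next single points yield a barrier in electronic energy above the separated molecules at M06-2X/def2-TZVP//B3LYP-D3(BJ)/def2-SVP in the gas phase that comes to 62.7 kcal/mol. The remaining level gives a barrier in electronic energy above the separated molecules at ωB97M-V/def2-TZVP//B3LYP-D3(BJ)/def2-SVP in the gas phase that comes to 62.0 kcal/mol.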